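`Clc1cc(Cl)c[n:7]c1.C[C:1]1(C(F)(F)F)[O:8][O:6]1`

N7-O8 has to form, and O8-O6 and O8-C1 have to break. All three bonds meet at O8, the oxygen that changes partners. Here is the step as drawn: `Clc1cc(Cl)c[n:7]c1.C[C:1]1(C(F)(F)F)[O:8][O:6]1>>Clc1cc(Cl)c[n+:7]([O-:8])c1.C[C:1](C(F)(F)F)=[O:6]`. The step drawn here, read from left to right, is an oxidation of a pyridine at nitrogen to its N-oxide by a dioxirane.

The pyridine `Clc1c[n:7]cc(Cl)c1` is a six-membered ring with one nitrogen and two chlorine atoms, each on a ring carbon, with one ring carbon between them. The ring nitrogen is N7, and it carries no oxygen on the left-hand side. The oxidant `C[C:1]1(C(F)(F)F)[O:8][O:6]1` is a three-membered ring of one carbon and two oxygens. That carbon is C1, and it carries a methyl group and a trifluoromethyl group. The two oxygens are O6 and O8, joined to each other and each joined to C1. On the right-hand side, N7 carries O8 in the N-oxide, with a formal positive charge on N7 and a formal negative charge on O8. O6 stays on C1, and O6-C1 rises to a double bond in the ketone.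

For what comes next, here the level is B3LYP-D3(BJ)/def2-SVP in the gas phase, energies are told in electronic energy and a barrier is measured from the complex of the two partners, save where something else is named. Alongside that, bond orders are Wiberg bond orders in the IAO basis and charges are IAO charges.

Now look at the three bonds at O8: at 24% of the stretch of the path in which the bonds change, the electronic energy at B3LYP-D3(BJ)/def2-SVP in the gas phase is 9.9 kcal/mol above the complex of the two partners, with N7-O8 at 1.99 Å (bond order 0.26), O8-O6 at 1.74 Å (0.68), O8-C1 at 1.38 Å (0.92).

Where does the transition state lie? 45% of the stretch of the path in which the bonds change lies before the transition state. The calculation puts the climb to it at a barrier of 12.9 kcal/mol above the complex of the two partners, in electronic energy at B3LYP-D3(BJ)/def2-SVP in the gas phase. Next to it stands a barrier of 21.5 kcal/mol above the complex of the two partners, in electronic energy at ωB97M-V/def2-TZVP//B3LYP-D3(BJ)/def2-SVP in the gas phase.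

How much of their change have the bonds made at that point? At the transition state the three forming and breaking bonds stand, on average, at 37% of their change in bond order; under 40% counts as early and over 60% as late, so it is early; the per cent of the stretch measures something else, the place on the way. And how do N7-O8, O8-O6 and O8-C1 stand against one another there? At the transition state, N7-O8 is less advanced than O8-O6, and at the transition state, O8-C1 is less advanced than N7-O8.

The two bonds that break both leave O8. Do O8-O6 and O8-C1 change together, or one after the other? Along the path O8-O6 changes before O8-C1. For these two bonds, O8-O6 reaches half of its change at 40% of the stretch of the path in which the bonds change, and O8-C1 reaches half of its change at 66% of that stretch. The path runs in one stage.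

Then look again at N7-O8, O8-O6 and O8-C1: at 98% of the stretch of the path in which the bonds change, the electronic energy at B3LYP-D3(BJ)/def2-SVP in the gas phase is 23.4 kcal/mol below the complex of the two partners, with N7-O8 at 1.27 Å (bond order 1.22), O8-O6 at 2.47 Å (0.05), O8-C1 at 2.04 Å (0.15). The path goes on beyond the point at 98% of that stretch: the energy there is still 12.8 kcal/mol above the minimum at the product end of the path. The step comes out with a reaction energy that comes to -36.2 kcal/mol between the minima at the two ends of the path, in electronic energy at B3LYP-D3(BJ)/def2-SVP in the gas phase.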